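`C/[N:8]=[N+:1](\C)[N-:6]C.C/[CH:9]=[CH:3]\C>>C[N:8]1[N:1](C)[N:6](C)[C@H:3](C)[C@@H:9]1C`

`C/[N:8]=[N+:1](\C)[N-:6]C(=O)C(F)(F)F.C/[CH:9]=[CH:3]\C>>C[N:8]1[N:1](C)[N:6](C(=O)C(F)(F)F)[C@H:3](C)[C@@H:9]1C`

Read from left to right, both reactions drawn here are of one class: each is a 1,3-dipolar cycloaddition of an azimine to an alkene.

One change between the two drawings: the group on N6 is a methyl group in the methyl member and a trifluoroacetyl group in the trifluoroacetyl member. Everything else is the same, atom for atom. The azimine is a chain of three nitrogens, N8, N1 and N6. N8 carries a methyl group and is double-bonded to N1; N1 carries a methyl group and the formal plus charge; N6 carries the formal minus charge and the varied group. The trifluoroacetyl group attaches through its carbonyl carbon, which also holds the oxygen and a trifluoromethyl group. The alkene partner is shared by both members: four carbons in a row, with the double bond C9-C3 in the middle and a methyl group on each of those two atoms, drawn cis. Two bonds form: N8-C9 and N6-C3. The varied group therefore sits directly on a reacting atom, one that gains a bond. N8-N1 drops to a single bond, C9-C3 drops to a single bond, and no bond breaks in the drawing. Each product is a saturated five-membered ring running N8, N1, N6, C3, C9, with three nitrogens, two carbons and no formal charges. Methyl groups stay on N8, N1, C3 and C9, and N6 keeps the varied group.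

Both kinds of energy rest on the geometries computed at B3LYP-D3(BJ)/def2-SVP, and the harmonic frequencies are computed there too; either member's barrier starts from the separated molecules; gaps of 1.0 kcal/mol or less are left uncalled; the level and the medium stay the same throughout: B3LYP-D3(BJ)/def2-SVP, in the gas phase; a free energy here means 298.15 K and an ideal gas at 1 atm for every molecule; at the saddle point the two molecules move as one: of two molecules' translation and rotation only one molecule's is left, and the free energy counts that loss where the electronic energy does not. Each member's transition state is the endo one; the exo paths are not compared here.

The barriers in electronic energy are 23.6 kcal/mol for the methyl member and 5.8 kcal/mol for the trifluoroacetyl member: the trifluoroacetyl member has the lower barrier, by 17.8 kcal/mol.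

In free energy one finds a barrier of 37.6 kcal/mol for the methyl member and of 20.9 kcal/mol for the trifluoroacetyl member, a gap of 16.7 kcal/mol with the trifluoroacetyl member as the lower.

With the change of the kind of energy the methyl member's barrier moves by +14.0 kcal/mol and the trifluoroacetyl member's by +15.1 kcal/mol; with its sign, as the trifluoroacetyl member's barrier less the methyl member's, the gap reads -17.8 kcal/mol and then -16.7 kcal/mol: a move of 1.1 kcal/mol.

Taking the counted pairs of the class together, 192 pairs of 165 reactions, the median size of a barrier's move is 15.6 kcal/mol, that of a gap's move 0.5 kcal/mol; 0.9 kcal/mol or less is the move of eight gaps in ten; the order that is called in electronic energy, in 120 pairs, stands in free energy in 101, is turned round in none and is too close to call in 19; this pair is among those counted.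

If a further pair of this class is in question, the gap in free energy is usually found within 0.9 kcal/mol of the gap in electronic energy; a barrier by itself moves by 15.6 kcal/mol in the median, at least twice as far as a gap (0.5 kcal/mol); none of these numbers says how accurate the harmonic treatment is.

This pair's own move of the gap, 1.1 kcal/mol, lies beyond the 0.9 kcal/mol that covers eight cases of ten; the order of the two holds, with the trifluoroacetyl member the lower in electronic energy as in free energy.

How often such an estimate holds was counted on some computed cases of the class; for further cases it may hold less often.

Outside that comparison, on the same geometries, the more reliable ωB97M-V/def2-TZVP gives electronic barriers of 29.2 kcal/mol for the methyl member and 13.4 kcal/mol for the trifluoroacetyl member.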